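`C1CCC([C@@H:7]([CH:2]=[CH2:1])[S:9][C:8]#[N:5])C1>>C1CCC(/[CH:7]=[CH:2]/[CH2:1][N:5]=[C:8]=[S:9])C1`

`FC(F)(F)c1cccc([C@H:7]([CH:2]=[CH2:1])[S:9][C:8]#[N:5])c1>>FC(F)(F)c1cccc(/[CH:7]=[CH:2]/[CH2:1][N:5]=[C:8]=[S:9])c1`

Each of the two reactions drawn here, read from left to right, is a [3,3]-sigmatropic rearrangement of an allylic cyanate or thiocyanate to an isocyanate or isothiocyanate.

One change separates the two drawings: the group on C7. The cyclopentyl member has a saturated five-membered carbon ring there, and the 3-(trifluoromethyl)phenyl member has a benzene ring with a trifluoromethyl group at the meta position, counted from the ring carbon attached to C7.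

The rest of the drawing is shared, so I'll go through it once. Each reactant is an allylic thiocyanate. C7 carries one hydrogen, the changed group, sulfur S9 and a vinyl unit made of C2 and C1, with C1 as the terminal methylene carbon. S9 is bonded to the cyano carbon C8, and C8 is triple-bonded to N5.

In both reactions the new bond N5-C1 forms and S9-C7 breaks. C2-C1 drops to a single bond, C7-C2 rises to a double bond, and C8-S9 rises to a double bond. N5-C8 is triple in the reactant and drawn double in the product. The reacting atoms form a ring of six atoms at the transition state: C1, C2, C7, S9, C8 and N5.

Placement, for my own reference: the changed group is attached directly to C7, a ring atom whose bond to S9 breaks. The trifluoromethyl group stands away from the reacting atoms, out on the benzene ring.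

Each product is an allylic isothiocyanate. N5 is bonded to the methylene carbon C1 and double-bonded to C8, C8 is double-bonded to S9, and the new alkene between C2 and C7 is drawn trans, with the changed group on C7.

The numbers compared are electronic energies in the gas phase; no structure is optimised anew for either level: the geometries are those of B3LYP-D3(BJ)/def2-SVP; the two barriers have one kind of zero: the reactant at its lowest located minimum; at 1.0 kcal/mol or less a gap counts as too close to call.

At B3LYP/def2-SVP, the cyclopentyl member has a barrier of 16.7 kcal/mol and the 3-(trifluoromethyl)phenyl member one of 11.9 kcal/mol, a gap of 4.8 kcal/mol with the 3-(trifluoromethyl)phenyl member as the lower.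

The cyclopentyl member's barrier stands at 16.3 kcal/mol and the 3-(trifluoromethyl)phenyl member's at 12.5 kcal/mol at B3LYP-D3(BJ)/def2-SVP; the 3-(trifluoromethyl)phenyl member's is the lower by 3.8 kcal/mol.

The cyclopentyl member's barrier moves by -0.4 kcal/mol from B3LYP/def2-SVP to B3LYP-D3(BJ)/def2-SVP, the 3-(trifluoromethyl)phenyl member's by +0.6 kcal/mol; with its sign, as the 3-(trifluoromethyl)phenyl member's barrier less the cyclopentyl member's, the gap reads -4.8 kcal/mol and then -3.8 kcal/mol: a move of 1.0 kcal/mol.

Taking the counted pairs of the class together, 206 pairs of 148 reactions, a gap moves by 0.5 kcal/mol in the median where a barrier moves by 1.5 kcal/mol (sizes alone), and by 1.2 kcal/mol or less in eight pairs of ten; of the 144 pairs whose gap is called at B3LYP/def2-SVP, the order is kept at B3LYP-D3(BJ)/def2-SVP by 132, turned round by none and too close to call for 12; this pair is among those counted.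

Should a further pair of this class come up, carry the gap over from B3LYP/def2-SVP to B3LYP-D3(BJ)/def2-SVP unchanged and allow 1.2 kcal/mol, which covers eight cases of ten; the barriers themselves move at least twice as far: 1.5 kcal/mol in the median against 0.5 kcal/mol; the 1.2 kcal/mol comes from the spread of the gaps' moves and holds nothing of the error of either level.

For this pair the gap's move is 1.0 kcal/mol: within the 1.2 kcal/mol of eight in ten; and the order stands: the lower barrier is the 3-(trifluoromethyl)phenyl member's at B3LYP/def2-SVP and at B3LYP-D3(BJ)/def2-SVP.

How often such an estimate holds was counted on some computed cases of the class; for further cases it may hold less often.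

On the same geometries the more reliable ωB97M-V/def2-TZVP gives barriers of 24.8 kcal/mol for the cyclopentyl member and 22.7 kcal/mol for the 3-(trifluoromethyl)phenyl member.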